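Start with what hangs on the reacting atoms in `CCC(=O)c1ccc([C:5]#[N+:3][S-:6])cc1.Cl[C:4]#[CH:8]>>CCC(=O)c1ccc(-[c:5]2[n:3][s:6][c:4](Cl)[cH:8]2)cc1`: C5 carries a benzene ring, S6 carries nothing beyond N3, C4 carries a chlorine and C8 a hydrogen. The step drawn here, read from left to right, is a 1,3-dipolar cycloaddition of a nitrile sulfide to an alkyne. The nitrile sulfide `CCC(=O)c1ccc([C:5]#[N+:3][S-:6])cc1` has a chain of three atoms, C5, N3 and S6, attached to its benzene ring, with C5-N3 drawn as a triple bond, a formal plus charge on N3 and a formal minus charge on S6. Para to C5 on that benzene ring stands a propanoyl group, a ketone with an ethyl group on the carbonyl carbon. The alkyne `[CH:8]#[C:4]Cl` is chloroacetylene, with C4 and C8 joined by a triple bond. On the right stands one molecule, `CCC(=O)c1ccc(-[c:5]2[cH:8][c:4](Cl)[s:6][n:3]2)cc1`, an isothiazole with a five-membered ring. Read round that ring, the atoms are C5 with the benzene ring, N3, S6, C4 with the chlorine, and C8 with the hydrogen. The alkyne has two different carbons as drawn, and the way it is joined here matters for the drawing: the new bond S6-C4 ties the sulfur to the chlorine-bearing carbon, and the new bond C5-C8 ties the aryl-bearing carbon to the hydrogen-bearing carbon. C5-N3 and C8-C4 are triple bonds on the left and ring bonds on the right. The formal charges on N3 and S6 are gone. All energies are electronic energies in the gas phase; by reaction energy is meant the difference between the separate, relaxed molecules of the two sides; only the level of the energy changes: the geometries are those of B3LYP-D3(BJ)/def2-SVP. This step's reaction energy reads -84.6 kcal/mol at B3LYP-D3(BJ)/def2-SVP and -91.5 kcal/mol at ωB97M-V/def2-TZVP; that is a shift of -6.9 kcal/mol. Among the 396 steps counted for this class, the shift has a median of -6.5 kcal/mol, eight of ten from -8.3 kcal/mol to -4.7 kcal/mol; this step is among those counted and lies inside that span. With a further step of this class in hand, take 6.5 kcal/mol off its reaction energy at B3LYP-D3(BJ)/def2-SVP to estimate the one at ωB97M-V/def2-TZVP, usually to within 1.8 kcal/mol (how far the span above reaches from its median); what the margin covers is the shift's spread among the counted steps, not the error of either level. For this step the rule yields -84.6 kcal/mol less 6.5 kcal/mol, that is -91.1 kcal/mol; the calculation at ωB97M-V/def2-TZVP has -91.5 kcal/mol; 0.4 kcal/mol apart, inside the margin.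

How often such an estimate holds was counted on some computed cases of the class; for further cases it may hold less often.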